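`C[CH:4](C)[CH2:5][N:1](C#N)[NH2:9]`

Note to self, start at the reacting atoms as drawn: N1 bears a cyano group, the methylene carbon C5 and the amino nitrogen N9, while C5 links N1 to C4, a methine carbon with two methyl groups on it. The step as drawn: `C[CH:4](C)[CH2:5][N:1](C#N)[NH2:9]>>[H]/[N:9]=[N+:1](\C#N)[CH2-:5].C[CH2:4]C`. The bonds that change in this step: a carbon-hydrogen bond forms, a carbon-carbon bond breaks, a hydrogen-nitrogen bond breaks and a nitrogen-nitrogen single bond becomes a double bond; the members of its class, steps that start from one molecule, drawn from a public data set and recomputed here, share this pattern. For the class it counts which bonds change and which of them share an atom, nothing else in the molecule; no member has more than 10 non-hydrogen atoms.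

The reactant `C[CH:4](C)[CH2:5][N:1]([NH2:9])C#N` is a hydrazine: a single bond joins N1 to N9, and N9 is a terminal amino group with two hydrogens, H9 being one of them. C4 carries one hydrogen of its own, C5 carries two. H9 and C4 stand at the two ends of a chain that runs through N9, N1 and C5. Now the changes. C4-C5 breaks, and C5 is left with its two hydrogens and N1. N9-H9 breaks and C4-H9 forms in the same step, H9 moving from N9 to C4. Two molecules come out. One is propane, `C[CH2:4]C`, where C4 bears the former H9 in the place of C5. In the other, `[H]/[N:9]=[N+:1](\C#N)[CH2-:5]`, a double bond joins N9 to N1, and N9 bears one hydrogen. N1, with the cyano group and C5 on it, has a formal positive charge, and C5 is a methylene end with a formal negative charge.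

B3LYP-D3(BJ)/def2-SVP, gas phase, for energies, geometries and harmonic frequencies alike; in this class one molecule passes through the saddle point, and both barriers count from the minimum at the reactant end of the path. Vibrations keep half a quantum each even at absolute zero: the zero-point energy; its change on the way to the saddle point goes into the barrier. The electronic barrier of this step, 85.0 kcal/mol, becomes 79.3 kcal/mol with zero-point energy: the correction amounts to -5.7 kcal/mol. -5.3 kcal/mol is the median correction over 51 of the class's steps, and -6.0 kcal/mol to -4.7 kcal/mol holds four in five of them; the step told here lies inside that range. With only the electronic barrier of a further step in hand: take off 5.3 kcal/mol, keep 0.7 kcal/mol as margin; at least four of five counted steps lay inside. 85.0 kcal/mol less 5.3 kcal/mol leaves 79.7 kcal/mol; computed: 79.3 kcal/mol; the gap, 0.4 kcal/mol, lies inside the margin. This step's electronic barrier is better taken from ωB97M-V/def2-TZVP, which on the same geometries gives 92.6 kcal/mol.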